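`C=[C:6](O)[O:9]/[N:8]=C/N`

C6-N8 has to form and C6-O9 has to break. The reaction as drawn is `C=[C:6](O)[O:9]/[N:8]=C/N>>C=[C:6](O)/[N+:8](=C\N)[O-:9]`. What changes in this step is this: a carbon-nitrogen bond forms and a carbon-oxygen bond breaks; the class of this step holds steps that start from one molecule, taken from two public data sets and computed anew, that share one pattern of such changes with it. The sorting looks at the changing bonds and at which of them share an atom, at nothing beyond in the molecule; the members hold up to 10 non-hydrogen atoms.

What is the reactant? It is an open chain with no ring. C6 carries a methylene end through a double bond, a hydroxyl group through a single bond, and O9. O9 has two neighbours, C6 and N8, and is joined to each by a single bond. N8 has O9 on one side and, through a double bond, a carbon that bears one hydrogen and an amino group on the other. No atom carries a formal charge.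

How do the reacting atoms stand to one another? C6, O9 and N8 form a row: C6 is bonded to O9, O9 is bonded to N8, and N8 has no bond to C6. Both changing bonds end at C6, and their other ends, O9 and N8, are neighbours.

What is new in the product? C6 now bears N8 in the place of O9. N8 now carries a formal plus charge. O9 carries a formal minus charge and has N8 as its one neighbour.

Electronic energies in the gas phase, barriers from the minimum at the reactant end of the path; both levels on geometries from B3LYP-D3(BJ)/def2-SVP.

Between B3LYP/def2-SVP and B3LYP-D3(BJ)/def2-SVP this step's barrier moves by -0.9 kcal/mol: from 64.3 kcal/mol to 63.4 kcal/mol. Of its class 120 steps are computed alike: for them that move has a median of -0.8 kcal/mol, and eight of ten lie between -1.8 kcal/mol and -0.2 kcal/mol: this step lies inside that span. A median move of -0.8 kcal/mol is less than the scatter around it: the allowance counts for more than the median; for a next step of this class computed alike, add the class's median to its barrier at B3LYP/def2-SVP and allow 1.0 kcal/mol either way for the barrier at B3LYP-D3(BJ)/def2-SVP: in the class itself that held for eight of ten or more of the steps. With nothing added this step's barriers at B3LYP/def2-SVP and at B3LYP-D3(BJ)/def2-SVP lie 0.9 kcal/mol apart; with the median added the sum reads 63.5 kcal/mol and misses by 0.1 kcal/mol: within the allowance. This step belongs to the 120 steps counted.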